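`[CH:8]#[N+:3][CH2-:7].CC(C)C(=O)[CH:1]=[CH2:9]`

Two bonds have to be made in this step: C8-C9 forms and C7-C1 forms. The three-atom partner `[CH:8]#[N+:3][CH2-:7]` offers its two carbon ends, C8 and C7, which are linked through N3. The enone `CC(C)C(=O)[CH:1]=[CH2:9]` offers its vinyl carbons, C9 at the terminus and C1 next to the carbonyl group. As the ends join, C9-C1 drops to a single bond and C8-N3 drops from a triple to a double bond. The product `CC(C)C(=O)[C@@H:1]1[CH2:7][N:3]=[CH:8][CH2:9]1` is a five-membered ring that contains one nitrogen atom and carries the isobutyryl group on C1. In the transition state, the enone's carbonyl group is s-cis to the reacting C9-C1 double bond.

One saddle point lies between the two reactants and this ring. How high is it, and from which starting point is that height counted? What does the same structure give when other levels of theory evaluate its energy? Does a solvent model move the value?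

A convention is needed before any value is quoted: energies are given in electronic energy at ωB97M-V/def2-TZVP//B3LYP-D3(BJ)/def2-SVP in the gas phase, unless something else is named, and a barrier is counted from the separated molecules. Under this convention the saddle point stands at a -0.8 kcal/mol barrier in electronic energy above the separated molecules at ωB97M-V/def2-TZVP//B3LYP-D3(BJ)/def2-SVP in the gas phase.

The two partners also form a complex on their way to the saddle point, and this complex is a second possible zero. From there the calculation finds a 3.4 kcal/mol barrier in electronic energy above the complex of the two partners at ωB97M-V/def2-TZVP//B3LYP-D3(BJ)/def2-SVP in the gas phase. At the level of the geometry itself, counted from the complex of the two partners the barrier in electronic energy at B3LYP-D3(BJ)/def2-SVP in the gas phase is 5.8 kcal/mol higher than counted from the separated molecules. One caution: in a basis of this size each partner borrows the other's basis functions once the two are close, which lowers the complex and the transition state by a few kcal/mol against the separated molecules (basis-set superposition).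

The next variable is the level of theory. Side by side, keeping the structures of the saddle point and of the minima on both sides as B3LYP-D3(BJ)/def2-SVP gave them, the barrier in electronic energy above the separated molecules in the gas phase is -3.7 kcal/mol at B3LYP-D3(BJ)/def2-SVP, -2.1 kcal/mol at M06-2X/6-311+G(d,p), -1.3 kcal/mol at ωB97X-D/def2-SVP, 0.0 kcal/mol at ωB97X-D/def2-TZVP and -0.8 kcal/mol at ωB97M-V/def2-TZVP. Each shift can be quoted against the level of the geometry. To begin, set against B3LYP-D3(BJ)/def2-SVP, M06-2X/6-311+G(d,p)//B3LYP-D3(BJ)/def2-SVP raises the barrier, counted from the separated molecules, by 1.6 kcal/mol, both in electronic energy in the gas phase. Next, set against B3LYP-D3(BJ)/def2-SVP, ωB97X-D/def2-SVP//B3LYP-D3(BJ)/def2-SVP raises the barrier, counted from the separated molecules, by 2.4 kcal/mol, both in electronic energy in the gas phase. With the triple-zeta basis, set against B3LYP-D3(BJ)/def2-SVP, ωB97X-D/def2-TZVP//B3LYP-D3(BJ)/def2-SVP raises the barrier, counted from the separated molecules, by 3.8 kcal/mol, both in electronic energy in the gas phase.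

The medium remains, treated by continuum models of two solvents. For toluene, going from the gas phase to a conductor-like polarizable continuum model of toluene at B3LYP-D3(BJ)/def2-SVP, in electronic energy, moves the barrier, counted from the separated molecules, by 0.3 kcal/mol, which counts as about the same. With the other model of that solvent, going from the gas phase to the SMD (solvation model based on density) continuum model of toluene at B3LYP-D3(BJ)/def2-SVP, in electronic energy, moves the barrier, counted from the separated molecules, by 0.4 kcal/mol, which counts as about the same. For acetonitrile, going from the gas phase to a conductor-like polarizable continuum model of acetonitrile at B3LYP-D3(BJ)/def2-SVP, in electronic energy, moves the barrier, counted from the separated molecules, by 0.5 kcal/mol, which counts as about the same. Finally, going from the gas phase to the SMD (solvation model based on density) continuum model of acetonitrile at B3LYP-D3(BJ)/def2-SVP, in electronic energy, moves the barrier, counted from the separated molecules, by 0.6 kcal/mol, which counts as about the same.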